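`C/[CH:3]=[CH:1]\N.C[C:7](=O)[NH2:9]`

Bonds to make and break at C1, C3, C7 and N9 in `C/[CH:3]=[CH:1]\N.C[C:7](=O)[NH2:9]>>C[C:7](=O)[CH:1](N)[CH:3](C)[NH2:9]`. A class here gathers steps in which the same bonds change; in this step a carbon-carbon bond forms, a carbon-nitrogen bond forms, a carbon-nitrogen bond breaks and a carbon-carbon double bond becomes a single bond; its fellow members are steps that start from two molecules, from a public data set, recomputed here. Of a structure only the changing bonds, and which of them have an atom in common, decide on membership; 10 non-hydrogen atoms is the largest member's size.

Two bonds form here: C7-C1 and N9-C3. One breaks: C7-N9, the amide bond of the second molecule. And C1-C3 drops to a single bond. Now the partners, one at a time. The alkene has three carbons and an amino group. C1 carries that amino group and one hydrogen, C3 carries a methyl group and one hydrogen, and the drawing puts the amino and methyl groups cis across C1-C3. The other molecule is acetamide. C7 is its carbonyl carbon, bearing the oxygen and a methyl group, and N9 is its nitrogen, with two hydrogens. At the saddle point, C7, C1, C3 and N9 make up a ring of four reacting atoms. The product is an open chain. C1 now bears the acetyl group, with C7 as a ketone carbon, beside its amino group and one hydrogen. C3 now bears N9 as a new amino group, beside its methyl group and one hydrogen.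

Counted from the separated molecules: electronic energies, gas phase, geometries from B3LYP-D3(BJ)/def2-SVP throughout. This step's barrier is 51.8 kcal/mol at B3LYP-D3(BJ)/def2-SVP and 54.9 kcal/mol at ωB97M-V/def2-TZVP: it moves by +3.1 kcal/mol. Of its class 217 steps are computed alike: for them that move has a median of +3.7 kcal/mol, and eight of ten lie between +2.1 kcal/mol and +5.5 kcal/mol: this step lies inside that span. For a next step computed alike expect the barrier at ωB97M-V/def2-TZVP within 1.8 kcal/mol of its barrier at B3LYP-D3(BJ)/def2-SVP plus the class's median: eight of ten or more of the counted steps lay inside. With nothing added this step's barriers at B3LYP-D3(BJ)/def2-SVP and at ωB97M-V/def2-TZVP lie 3.1 kcal/mol apart; the sum with the median, 55.5 kcal/mol, is 0.6 kcal/mol off, within the allowance. The 217 steps counted include this step.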